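Question: for `C=[C:5]([CH:4]=[C:3]=[NH:8])[CH2:7]O>>[H]/[N:8]=[C:3](/[CH:4]=[C:5]=C)[CH2:7]O`, what would be foreseen from the structures alone for the barrier, for the two partial bonds and for the position of the transition state, and what does the calculation give?

The forecaster thought at once of a shift of the hydroxymethyl group from one end of a three-carbon unit to the other. It reasoned that the migrating carbon would have to bridge two atoms at once with a single orbital, and that overlap with both should be poor. The forecaster judged that the hydroxyl oxygen could help only weakly. It thought that the carbon next to nitrogen should be a reasonable acceptor, and that this would take something off the barrier. The forecaster concluded that the barrier would nonetheless be that of a difficult migration. The forecaster assumed that the two sides would lie close in energy, and it pictured the migration as symmetric in appearance. The forecaster inferred that the transition state should be central. It expected the migrating carbon to stand roughly equally distant from both partners, and it expected both partial bonds to be stretched beyond ordinary bonding distance.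

Now the structures as drawn. The reactant is `C=[C:5]([CH:4]=[C:3]=[NH:8])[CH2:7]O` and the product is `[H]/[N:8]=[C:3](/[CH:4]=[C:5]=C)[CH2:7]O`. In the reactant C7, which carries the hydroxyl group, is bonded to C5. In the product C7 is bonded to C3. Between the two pictures C7-C3 forms and C7-C5 breaks. C5, C4 and C3 make up a chain of three carbons, and with C7 the reacting atoms form a ring of four atoms at the saddle point.

For the geometry at the saddle point the calculation gives lengths of 2.23 Å for C7-C3 and 2.17 Å for C7-C5 at the transition state. A word on terms comes next: by bond order is meant the Wiberg bond order in the IAO basis, by charge the IAO charge, at B3LYP-D3(BJ)/def2-SVP on the data set's geometries. On how far each of the two bonds has changed: C7-C3 stands at 35% of its change in bond order at the transition state, and C7-C5 stands at 60% of its change in bond order. For the pair as a whole, the two forming and breaking bonds have made 48% of their change in bond order on average. The chain between the two carbons that hold C7 shows C5-C4 with a bond order of 1.51 and C4-C3 with a bond order of 1.32. The bond to nitrogen appears as N8-C3 with a bond order of 2.04. The charges give C7 with a charge of -0.13 e and C3 with a charge of 0.22 e.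

The question of height needs a convention: what follows is electronic energy at B3LYP-D3/TZVP in the gas phase wherever nothing else is named, with each barrier counted from the reactant as the data set optimised it on its own. The saddle point and the energies, at B3LYP-D3/TZVP, come from the RGD1 data set, which assigned the saddle point to this reaction with a trained classifier and reports no path followed from it at a DFT level; ours, on the data set's geometries, are the bond orders and charges, at B3LYP-D3(BJ)/def2-SVP. The calculation gives a 79.7 kcal/mol barrier in electronic energy at B3LYP-D3/TZVP in the gas phase (above the reactant as the data set optimised it on its own). For the balance between the two sides it gives a reaction energy in electronic energy at B3LYP-D3/TZVP in the gas phase (between the molecules of the two sides, each as the data set optimised it on its own) that comes to 1.8 kcal/mol. For the way back it gives a 77.9 kcal/mol reverse barrier in electronic energy at B3LYP-D3/TZVP in the gas phase (above the product as the data set optimised it on its own).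

The verdicts come item by item. On the barrier: the blind forecast of 48.0 kcal/mol for the barrier in electronic energy at B3LYP-D3/TZVP in the gas phase (above the reactant as the data set optimised it on its own) lies 31.7 kcal/mol under the calculated value. On the forming bond: the blind forecast of 2.12 Å for C7-C3 at the transition state is 0.11 Å shorter than the calculated value and counts as a hit. On the breaking bond: the forecast of 2.08 Å for C7-C5 is 0.09 Å shorter than the calculated value and counts as a hit. On the position of the saddle point: the blind forecast that the transition state would be central holds: the transition state is central.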